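What changes in this cycloaddition when the methoxy group on the alkene is replaced by a trifluoromethyl group?

In `CC(C)/[CH:3]=[S+:5]/[O-:6].CO/[CH:9]=[CH:4]/C>>CO[C@@H:9]1[C@H:3](C(C)C)[S:5][O:6][C@H:4]1C` two new bonds form, C3-C9 and O6-C4. C3-S5 and C9-C4 each drop to a single bond. The product ring holds five atoms, with C3, S5, O6, C4 and C9 in that order around it.

Now look at the alkene. Its methoxy form is `C/C=C/OC`, its trifluoromethyl form is `C/C=C/C(F)(F)F`, and the partner `CC(C)/C=[S+]/[O-]` stays the same in both. The second reaction, drawn with its labels, is `CC(C)/[CH:3]=[S+:5]/[O-:6].C/[CH:4]=[CH:9]/C(F)(F)F>>CC(C)[C@H:3]1[S:5][O:6][C@H:4](C)[C@H:9]1C(F)(F)F`. The group that varies stands directly on C9, one of the atoms that gains a new bond. C4, the other alkene carbon, carries a methyl group in both members.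

Three questions open up. Does the barrier move, and in which direction? Does C3-C9 come equally far at the transition state in both members? What charge sits on the reacting atoms?

The setting, unless another is named: electronic energy, ωB97M-V/def2-TZVP//B3LYP-D3(BJ)/def2-SVP, the gas phase, with a barrier measured from the separated molecules. For the barrier, from the methoxy member to the trifluoromethyl member the barrier in electronic energy above the separated molecules at ωB97M-V/def2-TZVP//B3LYP-D3(BJ)/def2-SVP in the gas phase goes down by 4.8 kcal/mol, from 22.7 kcal/mol to 17.9 kcal/mol. A second pair of barriers comes from the method used for the geometries: the barrier in electronic energy above the separated molecules at B3LYP-D3(BJ)/def2-SVP in the gas phase for the trifluoromethyl member, 5.5 kcal/mol, is lower than that for the methoxy member, 10.4 kcal/mol.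

Next come the two transition states. Each member's transition state is exo, with the reacting atoms in a ring of five atoms. Endo and exo go by the alkene's methyl group here, and not by its trifluoromethyl or ether group. By bond order is meant the Wiberg bond order in the IAO basis, by charge the IAO charge, at B3LYP-D3(BJ)/def2-SVP. In the calculation, the transition state is early in both members.

The varied group stands on C9. The bond to ask about next is C3-C9. How far has it come? The share of its change in bond order that C3-C9 has made at the transition state of the methoxy member, 45%, is larger than that at the transition state of the trifluoromethyl member, 37%. Now take the other new bond, O6-C4, along with the charge on C3. The two members are about the same in the share of its change in bond order that O6-C4 has made and the charge on C3, all at the transition state. Within the trifluoromethyl member, the two new bonds can be set against each other: O6-C4 and C3-C9 are about equally far along at the transition state of the trifluoromethyl member.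

Where does the step end? The reaction energy in electronic energy between the separate, relaxed molecules of the two sides at ωB97M-V/def2-TZVP//B3LYP-D3(BJ)/def2-SVP in the gas phase for the methoxy member, -33.3 kcal/mol, and that for the trifluoromethyl member, -32.3 kcal/mol, are about the same.

Back at the transition state, the charges remain to be read. Take C9, which carries the varied group: the charge on C9 at the transition state of the trifluoromethyl member, -0.26 e, is more negative than that at the transition state of the methoxy member, 0.04 e. At O6, the atom that bonds to C4, the charge on O6 at the transition state of the trifluoromethyl member, -0.70 e, is more positive than that at the transition state of the methoxy member, -0.73 e. At C4 itself, the charge on C4 at the transition state of the trifluoromethyl member, 0.00 e, is more positive than that at the transition state of the methoxy member, -0.08 e.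

Does the barrier go along with the charge on C4 at the transition state in this pair?

In this pair the lower barrier in electronic energy above the separated molecules at ωB97M-V/def2-TZVP//B3LYP-D3(BJ)/def2-SVP in the gas phase goes with the less negative charge on C4 at the transition state.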